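`CC(C)[C:6]#[N+:4][O-:1].C[C:7]#[C:2]Br>>CC(C)[c:6]1[n:4][o:1][c:2](Br)[c:7]1C`

`C1CC1[C:6]#[N+:4][O-:1].C[C:7]#[C:2]Br>>C[c:7]1[c:6](C2CC2)[n:4][o:1][c:2]1Br`

The two reactions shown share their class: either one, taken from left to right as drawn, is a 1,3-dipolar cycloaddition of a nitrile oxide to an alkyne.

The single change between the isopropyl member and the cyclopropyl member is the group on C6: an isopropyl group in the isopropyl member, a three-membered cyclopropyl ring in the cyclopropyl member. The left-hand side of each reaction holds two separate molecules. One is the nitrile oxide, a chain of C6, N4 and O1 with a triple bond C6-N4, a positive formal charge on N4 and a negative one on O1. The other is the alkyne, with a triple bond C7-C2, a methyl group on C7 and a bromine atom on C2. The right-hand side of each reaction holds one molecule, built on a five-membered ring that runs O1, C2, C7, C6, N4 and back to O1. Two bonds are new there, C6-C7 and O1-C2. The triple bonds C6-N4 and C7-C2 are lost, their atoms now joined by ring bonds, and the formal charges are gone. On the left-hand side the changed group stands directly on C6, an atom of the triple bond C6-N4; on the right-hand side it stands on the same atom, C6, which carries the new bond C6-C7.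

Lower means further towards the negative; at 1.0 kcal/mol or less apart, two reaction energies are too close to call; gas phase and electronic energy are common to the four reaction energies; structures are not part of the comparison: reactants and products are those optimised at B3LYP-D3(BJ)/def2-SVP for both levels; for both members the reaction energy is taken between the separate, relaxed molecules of the two sides, right-hand side less left-hand side.

Taken at B3LYP/def2-SVP, the reaction energy is -73.8 kcal/mol in the isopropyl member's case and -75.0 kcal/mol in the cyclopropyl member's; the two differ by 1.2 kcal/mol, with the cyclopropyl member the lower.

At B3LYP-D3(BJ)/def2-SVP the reaction energy of the isopropyl member is -81.5 kcal/mol and that of the cyclopropyl member -82.0 kcal/mol: too close to call, the difference being 0.5 kcal/mol.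

The difference, the cyclopropyl member's reaction energy less the isopropyl member's, is what a formal exchange would cost or give: the cyclopropyl member's reaction forwards together with the isopropyl member's backwards.

The step from B3LYP/def2-SVP to B3LYP-D3(BJ)/def2-SVP changes the reaction energy of the isopropyl member by -7.7 kcal/mol and that of the cyclopropyl member by -7.0 kcal/mol; the difference was -1.2 kcal/mol and becomes -0.5 kcal/mol: a change of 0.7 kcal/mol.

For this class the count runs over 245 pairs, which draw on 172 reactions: the median shift of a reaction energy is 6.4 kcal/mol in size, the median change of a difference 0.4 kcal/mol; eight in ten differences change by 0.9 kcal/mol or less; a lower member is named at B3LYP/def2-SVP in 162 pairs; at B3LYP-D3(BJ)/def2-SVP that member stays lower in 144, gives way in none, and the call is too close in 18; this pair is one of the pairs counted for the class.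

If a further pair from the class is to be judged, the difference at B3LYP/def2-SVP is kept as the estimate at B3LYP-D3(BJ)/def2-SVP, with 0.9 kcal/mol either way covering eight cases out of ten; of the 162 ranked pairs the ranking survives in 144; a difference changes by 0.4 kcal/mol in the median, a reaction energy on its own shifts by 6.4 kcal/mol: at least twice as much; the counts compare one setting with the other and give no verdict on either level.

For this pair the rule is off by 0.7 kcal/mol, a miss within the 0.9 kcal/mol that covers eight pairs in ten; and a ranking is possible at B3LYP/def2-SVP (the cyclopropyl member lower) but not at B3LYP-D3(BJ)/def2-SVP.

How often such an estimate holds was counted on some computed cases of the class; for further cases it may hold less often.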